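`C[C:1](C)=[N:3]O[CH:4]=[O:9]`

The bonds that change here lie in a ring of four atoms: C1, N3, C4 and O9. In the starting material `C[C:1](C)=[N:3]O[CH:4]=[O:9]` two sides of that ring are already there. C1 carries two methyl groups and is double-bonded to N3. C4 is the carbon of the formyl group and is double-bonded to O9. The two pairs are held in one molecule by an oxygen that links N3 to C4.

In the product `C[C:1]1(C)[O:9][C@H:4]2O[N:3]21` the other two sides of the ring have been drawn in. C4-N3 forms, and with the linking oxygen it closes a three-membered ring. C1-O9 forms, and the four labelled atoms become a ring of their own that shares the C4-N3 edge with the small one. C4-O9 drops to a single bond. C1-N3 drops to a single bond.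

That leaves three questions. Do the two new bonds form in one go or one after the other? Where on the path does the top of the hill lie? How high is it?

Two conventions are needed to follow the path. One concerns energies: what follows is electronic energy at B3LYP-D3(BJ)/def2-SVP in the gas phase wherever nothing else is named, with each barrier counted from the minimum at the reactant end of the path. The other concerns the bonds: bond orders are Wiberg bond orders in the IAO basis.

Start at the reactant end and look at the two gaps that have to close, from the formyl carbon to nitrogen and from the carbonyl oxygen to the carbon with the methyl groups. The calculation gives a picture in which at 4% of the stretch of the path in which the bonds change the electronic energy at B3LYP-D3(BJ)/def2-SVP in the gas phase is 37.1 kcal/mol above the minimum at the reactant end of the path, with C4-N3 at 1.98 Å (bond order 0.10), C1-O9 at 2.69 Å (0.03).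

Now to the sequence of the two closures. The calculation finds that along the path C4-N3 changes before C1-O9.

The next thing to look for is the summit. According to the calculation, the transition state comes at 63% of the stretch of the path in which the bonds change. The same two distances are the ones to watch there, and the calculation shows that at 63% of the stretch of the path in which the bonds change the electronic energy at B3LYP-D3(BJ)/def2-SVP in the gas phase is 67.5 kcal/mol above the minimum at the reactant end of the path, with C4-N3 at 1.52 Å (bond order 0.73), C1-O9 at 2.13 Å (0.30).

How high is that summit as a barrier? On the path's own footing the calculation gives a barrier of 67.5 kcal/mol in electronic energy above the minimum at the reactant end of the path at B3LYP-D3(BJ)/def2-SVP in the gas phase. A single-point energy on the same geometries gives a barrier of 64.5 kcal/mol in electronic energy above the minimum at the reactant end of the path at ωB97M-V/def2-TZVP//B3LYP-D3(BJ)/def2-SVP in the gas phase.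

What remains is the product end of the stretch, where both small rings are to be checked for closure. Look once again at the two new bonds: the calculation finds that at 99% of the stretch of the path in which the bonds change the electronic energy at B3LYP-D3(BJ)/def2-SVP in the gas phase is 47.8 kcal/mol above the minimum at the reactant end of the path, with C4-N3 at 1.44 Å (bond order 0.93), C1-O9 at 1.63 Å (0.80).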